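`[H]/N=[C:4](\C[C:1](C)=[O:5])[NH:2]C`

Two bonds have to be made and one has to be broken: N2-C1 forms, C4-O5 forms, and N2-C4 breaks. That much can be read off the drawn reaction, `[H]/N=[C:4](\C[C:1](C)=[O:5])[NH:2]C>>[H]/N=[C:4]1\C[C@:1](C)([NH:2]C)[O:5]1`.

What sits on these atoms? In the reactant `[H]/N=[C:4](\C[C:1](C)=[O:5])[NH:2]C`, C1 is a ketone carbon that carries a methyl group and the double bond to O5. C4 is an amidine carbon, doubly bonded to an imine nitrogen and singly bonded to N2, which carries a methyl group and one hydrogen. One methylene group joins C1 to C4. In the product `[H]/N=[C:4]1\C[C@:1](C)([NH:2]C)[O:5]1`, the methylamino group stands on C1, and O5 bridges C1 and C4, so a four-membered ring of C1, O5, C4 and the methylene carbon is closed. The carbonyl bond C1-O5 drops to a single bond.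

The four reacting atoms, C1, N2, C4 and O5, form a ring of four at the saddle point. What has to be known next is how far apart they are there. The calculation gives N2-C1 at 1.53 Å and C4-O5 at 2.00 Å and N2-C4 at 1.98 Å at the transition state.

Lengths alone do not say what share of its change each bond has made. A scale is needed: by bond order is meant the Wiberg bond order in the IAO basis, by charge the IAO charge, at B3LYP-D3(BJ)/def2-SVP on the data set's geometries. On that scale the calculation finds that N2-C1 has made 81% of its change in bond order at the transition state, and that N2-C4 has made 66% of its change in bond order. And the second new bond? Here C4-O5 has made 34% of its change in bond order. Of the two new bonds, at the transition state, C4-O5 is less advanced than N2-C1, because the bond order of C4-O5 at the transition state, 0.36, is smaller than that of N2-C1, 0.85. Of the two bonds at C4, at the transition state, N2-C4 is further along than C4-O5.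

What has become of the carbonyl group at this geometry? The calculation shows C1-O5 with a bond order of 1.09 at the transition state. Where does the charge sit on the oxygen that has one bond to give up and one to make? The calculation puts a charge of -0.62 e on O5, beside a charge of 0.35 e on C4.

Which side does the saddle point look like? By the calculation, the three forming and breaking bonds have made 60% of their change in bond order on average, and the transition state is late.

Now the energies, and a sceptic asks what kind they are and whose. The convention is this: unless something else is named, an energy here is an electronic energy at B3LYP-D3/TZVP in the gas phase, and a barrier is counted from the reactant as the data set optimised it on its own. The energies are the RGD1 data set's own, at B3LYP-D3/TZVP; the set assigned the saddle point to this reaction with a trained classifier and reports no path followed from it at a DFT level; bond orders and charges are ours, at B3LYP-D3(BJ)/def2-SVP on the data set's geometries.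

How high is the climb to a four-membered ring of reacting atoms? The calculation gives a barrier in electronic energy at B3LYP-D3/TZVP in the gas phase (above the reactant as the data set optimised it on its own) that comes to 81.3 kcal/mol. How do the two sides compare? The calculation gives a reaction energy of 23.1 kcal/mol in electronic energy at B3LYP-D3/TZVP in the gas phase (between the molecules of the two sides, each as the data set optimised it on its own). And what does the way back cost? For the back reaction the calculation gives a reverse barrier in electronic energy at B3LYP-D3/TZVP in the gas phase (above the product as the data set optimised it on its own) that comes to 58.2 kcal/mol.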